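Look at the molecule as drawn, `C[N:6](C)/[C:2](O)=[C:5](/N)[C:9]#N`, and see what sits on each reacting atom. C2 and C5 are joined by a double bond. C2 carries a hydroxyl group and the dimethylamino nitrogen N6. C5 carries an amino group and the cyano carbon C9. The products are `C[N:6](C)[C:9]#N` and `N[C:5]#[C:2]O`. What has to happen? N6-C9 forms, C5-C9 breaks and N6-C2 breaks, and the reacting atoms N6, C2, C5 and C9 make up a ring of four atoms at the transition state.

What would you say with only these drawings in hand? The forecaster reasoned that a four-membered cyclic array should be an unfavourable route for a closed-shell fragmentation. It reasoned that the products would be much less stable than the reactant, and it therefore expected a very high barrier. The forecaster pictured the lone pair on N6 reaching for an electrophilic C9 as the natural opening motion. It expected the new bond to be largely in place before C5-C9 had lengthened, since only then would the leaving fragment have a stable closed-shell form. The forecaster concluded that the path would show two stages through one transition state, an attack and then a fragmentation. It argued that the transition state should resemble the products, given the energy demand it assumed.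

Now walk the path with me. Two conventions come with us. The one on energy: what follows is electronic energy at B3LYP-D3(BJ)/def2-SVP in the gas phase wherever nothing else is named, with each barrier counted from the minimum at the reactant end of the path. The one on bonding: charges are IAO charges and bond orders are Wiberg bond orders in the IAO basis.

Where do the four ring atoms stand at the start of the stretch? Keep your eye on the distance between N6 and C9: at 1% of the stretch of the path in which the bonds change the electronic energy at B3LYP-D3(BJ)/def2-SVP in the gas phase is 22.3 kcal/mol above the minimum at the reactant end of the path, with N6-C9 at 2.27 Å (bond order 0.06), C5-C9 at 1.43 Å (1.08), N6-C2 at 1.42 Å (1.03).

Which bond reaches its midpoint where? For the new bond, N6-C9 is half changed at 37% of the stretch of the path in which the bonds change. For the bond from nitrogen to the alkene carbon, N6-C2 is half changed at 44% of that stretch. For the bond that holds the cyano group on carbon, C5-C9 is half changed at 77% of that stretch. On the sequence, then: the blind forecast that N6-C9 would change before C5-C9 along the path holds: along the path C5-C9 lags behind N6-C9. The calculation adds that along the path C5-C9 lags behind N6-C2.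

Where is the top of the path? You find that the transition state lies at 63% of the stretch of the path in which the bonds change. The blind forecast that the transition state would be late holds: judged by how far the bond changes have come, the transition state is late. And how many stages does the path have? The forecast that the path would run in two stages does not hold: the path has a single stage.

Next, go to the product end and look at the two fragments as they part. There, at 98% of the stretch of the path in which the bonds change the electronic energy at B3LYP-D3(BJ)/def2-SVP in the gas phase is 70.7 kcal/mol above the minimum at the reactant end of the path, with N6-C9 at 1.35 Å (bond order 1.13), C5-C9 at 2.32 Å (0.10), N6-C2 at 2.84 Å (0.01).

How high is the top itself? Along this path the calculation finds an 86.5 kcal/mol barrier in electronic energy above the minimum at the reactant end of the path at B3LYP-D3(BJ)/def2-SVP in the gas phase. A single-point energy on the same geometries yields a 93.9 kcal/mol barrier in electronic energy above the minimum at the reactant end of the path at ωB97M-V/def2-TZVP//B3LYP-D3(BJ)/def2-SVP in the gas phase. As for the height, the blind forecast of 65.0 kcal/mol for the barrier in electronic energy above the minimum at the reactant end of the path at B3LYP-D3(BJ)/def2-SVP in the gas phase came out 21.5 kcal/mol too low.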